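The forecaster judged both molecules in `c1ccc([C:2]#[N+:6][CH2-:5])cc1.CO[CH:4]=[CH2:7]>>CO[C@H:4]1[C:2](c2ccccc2)=[N:6][CH2:5][CH2:7]1` to be electron-rich. The step drawn here, read from left to right, is a 1,3-dipolar cycloaddition of a nitrile ylide to an alkene. Partner A is `[CH2-:5][N+:6]#[C:2]c1ccccc1`, which bears C2, C5 and N6, and partner B is `[CH2:7]=[CH:4]OC`, which bears C4 and C7. In the drawing, the phenyl group is attached to C2, the methoxy group to C4, and C5 is the methylene end of partner A. Two bonds form, C2-C4 and C5-C7, and C4-C7 drops to a single bond. The product as drawn holds a five-membered ring, with a carbon-nitrogen double bond at C2.

The forecaster reasoned that partner A was a strongly nucleophilic dipole and partner B a nucleophilic alkene. It argued that this mismatch would push the barrier up. The forecaster expected the phenyl group on C2 to stabilise partner A and to make bending it costly. It also expected a large entropic cost on the way up from the complex. From those costs the forecaster inferred a figure for the barrier.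

The forecaster then turned to the two contacts. It reasoned, mistakenly, that the methoxy group would feed electrons into C4, the carbon that meets the electrophilic C2, whereas an enol ether's oxygen enriches the far carbon, C7. On the forecaster's premise, the C2-C4 contact should be the tighter one at the transition state. The forecaster expected C5-C7, between two nucleophilic ends, to stay long. It concluded that the transition state would be early because both contacts would still be far from bonding and partner A only a little bent.

Three questions matter to anyone making this ring: how long the new contacts are at the saddle point, how high the climb is, and how far the bonds have come there.

The calculation locates a saddle point with a single imaginary frequency of 389i cm-1, and the path runs in one stage. Start with the contact at the phenyl-bearing carbon, where the optimised structure has C2-C4 measuring 2.36 Å at the transition state. The forecast of 2.25 Å for C2-C4 turned out 0.11 Å too short, which counts as a hit. At the methylene end of partner A, the same structure has C5-C7 measuring 2.49 Å. The forecast of 2.65 Å for C5-C7 turned out 0.16 Å too long. The finished ring has C2-C4 measuring 1.54 Å at the product end of the path and C5-C7 measuring 1.54 Å.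

Now for the height of the climb. Before any energy, a word on the terms: unless something else is named, an energy here is a free energy (low modes after Grimme, 1 atm) at ωB97M-V/def2-TZVP on geometries from B3LYP-D3(BJ)/def2-SVP in the gas phase and a barrier is counted from the complex of the two partners. As a check across methods, the barrier in free energy (low modes after Grimme, 1 atm) above the complex of the two partners in the gas phase, always with the saddle point and the minima on both sides as optimised at B3LYP-D3(BJ)/def2-SVP, comes to 13.6 kcal/mol at B3LYP-D3(BJ)/def2-SVP, 12.5 kcal/mol at B3LYP-D3(BJ)/6-31G(d), 12.5 kcal/mol at PBE0-D3(BJ)/def2-TZVP, 16.0 kcal/mol at ωB97X-D/6-311+G(d,p) and 15.6 kcal/mol at ωB97M-V/def2-TZVP. The blind forecast of 21.0 kcal/mol for the barrier in free energy (low modes after Grimme, 1 atm) above the complex of the two partners at ωB97M-V/def2-TZVP//B3LYP-D3(BJ)/def2-SVP in the gas phase turned out 5.4 kcal/mol too high.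

How is the cost of reaching the saddle point shared between the partners? The electronic distortion energy of partner A at B3LYP-D3(BJ)/def2-SVP in the gas phase, 13.5 kcal/mol, is larger than that of partner B, 5.6 kcal/mol. Set against those costs stands an electronic interaction energy of -13.3 kcal/mol between the two distorted partners at the transition state at B3LYP-D3(BJ)/def2-SVP in the gas phase. On the orbital side, the gap from the HOMO of partner A to the LUMO of partner B at B3LYP-D3(BJ)/def2-SVP, 6.3 eV, is larger than the gap from the HOMO of partner B to the LUMO of partner A at B3LYP-D3(BJ)/def2-SVP, 4.8 eV. Seen from end to end, the ring closure comes with a reaction energy of -61.5 kcal/mol in free energy (low modes after Grimme, 1 atm) between the minima at the two ends of the path at ωB97M-V/def2-TZVP//B3LYP-D3(BJ)/def2-SVP in the gas phase.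

That leaves the bonds themselves, and here by bond order is meant the Wiberg bond order in the IAO basis, by charge the IAO charge, at B3LYP-D3(BJ)/def2-SVP. At the saddle point, partner A has given up 0.08 e of charge at the transition state, and partner B has taken up 0.08 e of charge at the transition state. The two new bonds stand at C2-C4 with a bond order of 0.25 at the transition state and C5-C7 with a bond order of 0.26. Of the bonds already present in the partners, the calculation has C4-C7 with a bond order of 1.61 and C5-N6 with a bond order of 1.44. As for progress, on average the two forming bonds stand at 26% of their change in bond order, and the structure has a synchronicity of 0.99 at the transition state. At the transition state, C2-C4 and C5-C7 are about equally far along. Where does the saddle point stand on the path as a whole? The blind forecast that the transition state would be early holds: the transition state is early.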